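`CO[C:7](=[CH2:4])[O:5][CH2:9]/[CH:3]=[CH:6]/C1OCCO1`

Six atoms carry everything that changes here: C4, C7, O5, C9, C3 and C6, and at the transition state they close up into a six-membered ring in a chair shape. The starting material is `CO[C:7](=[CH2:4])[O:5][CH2:9]/[CH:3]=[CH:6]/C1OCCO1`. Read along the chain: the methylene carbon C4 is doubly bonded to C7, C7 bears a methoxy group and O5, O5 is tied to the methylene carbon C9, and C9 is attached to the alkene C3 and C6. C6 in turn carries the five-membered dioxolane ring, which takes no part in the bond changes.

The product is `CO[C:7]([CH2:4][C@@H:6](C1OCCO1)[CH:3]=[CH2:9])=[O:5]`. Going from one drawing to the other, C4-C6 forms and O5-C9 breaks. Around them the double bonds move over by one place. C7-O5 rises to a double bond, giving the carbonyl of a methyl ester, and C9-C3 rises to a double bond, giving a vinyl group. C4-C7 drops to a single bond, and C3-C6 drops to a single bond. C6 ends up as a stereocentre bearing the dioxolane, the vinyl group and the ester side chain.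

That is one step with one saddle point. How high is it, and what exactly does that number refer to? A barrier needs a convention before it means anything. Throughout what comes next, energies are given in electronic energy at ωB97M-V/def2-TZVP//B3LYP-D3(BJ)/def2-SVP in the gas phase, unless something else is named, and a barrier is counted from the reactant at its lowest located minimum. Under it the climb comes out as a 24.5 kcal/mol barrier in electronic energy above the reactant at its lowest located minimum at ωB97M-V/def2-TZVP//B3LYP-D3(BJ)/def2-SVP in the gas phase.

From where is the count taken? There is only one molecule, yet it has two possible starting points, its lowest minimum and the minimum that the path itself runs back into. For the same saddle point the calculation also gives a 21.4 kcal/mol barrier in electronic energy above the minimum at the reactant end of the path at ωB97M-V/def2-TZVP//B3LYP-D3(BJ)/def2-SVP in the gas phase.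

What do other levels make of the same geometries? Side by side, on the geometries optimised at B3LYP-D3(BJ)/def2-SVP, the saddle point's and those of the minima on both sides, the barrier in electronic energy above the reactant at its lowest located minimum in the gas phase comes to 19.8 kcal/mol at B3LYP-D3(BJ)/def2-SVP, 18.5 kcal/mol at B3LYP-D3(BJ)/6-31G(d), 18.9 kcal/mol at B3LYP-D3(BJ)/def2-TZVP, 24.6 kcal/mol at M06-2X/6-311+G(d,p) and 24.5 kcal/mol at ωB97M-V/def2-TZVP. Set against the level of the geometry itself, going from B3LYP-D3(BJ)/def2-SVP to B3LYP-D3(BJ)/6-31G(d)//B3LYP-D3(BJ)/def2-SVP, in electronic energy in the gas phase, lowers the barrier, counted from the reactant at its lowest located minimum, by 1.4 kcal/mol. With the other basis, going from B3LYP-D3(BJ)/def2-SVP to B3LYP-D3(BJ)/def2-TZVP//B3LYP-D3(BJ)/def2-SVP, in electronic energy in the gas phase, moves the barrier, counted from the reactant at its lowest located minimum, by 1.0 kcal/mol, which counts as about the same. With another functional, going from B3LYP-D3(BJ)/def2-SVP to M06-2X/6-311+G(d,p)//B3LYP-D3(BJ)/def2-SVP, in electronic energy in the gas phase, raises the barrier, counted from the reactant at its lowest located minimum, by 4.8 kcal/mol.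

Does a surrounding solvent model change the number? For the polar medium, going from the gas phase to a conductor-like polarizable continuum model of acetonitrile at B3LYP-D3(BJ)/def2-SVP, in electronic energy, moves the barrier, counted from the reactant at its lowest located minimum, by 0.3 kcal/mol, which counts as about the same, and going from the gas phase to the SMD (solvation model based on density) continuum model of acetonitrile at B3LYP-D3(BJ)/def2-SVP, in electronic energy, moves the barrier, counted from the reactant at its lowest located minimum, by 0.2 kcal/mol, which counts as about the same. For the other medium, going from the gas phase to a conductor-like polarizable continuum model of toluene at B3LYP-D3(BJ)/def2-SVP, in electronic energy, moves the barrier, counted from the reactant at its lowest located minimum, by 0.2 kcal/mol, which counts as about the same, and going from the gas phase to the SMD (solvation model based on density) continuum model of toluene at B3LYP-D3(BJ)/def2-SVP, in electronic energy, moves the barrier, counted from the reactant at its lowest located minimum, by 0.1 kcal/mol, which counts as about the same.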